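Two hydroxyl groups and a methyl group sit on one saturated carbon of the reactant, and the fourth bond of that carbon runs to an alkene carbon that carries a third hydroxyl group. The step is drawn as `C/C=[C:7](\O)[C:2](C)(O)[OH:6]>>C[C:2](O)=[O:6].C/C=[CH:7]\O`. By its class are meant the steps of two public data sets, computed anew, that share its pattern of bonds formed, broken and changed in order between the same elements. In the labelled drawing the saturated carbon is C2 and the alkene carbon is C7. The reactant `C/C=[C:7](\O)[C:2](C)(O)[OH:6]` is a chain of five carbons, a geminal diol at C2 directly bonded to an enol carbon at C7. Of the two hydroxyl groups on C2, one is marked: O6, which carries H6. The other hydroxyl group and the methyl group stay on C2 through the step. C7 keeps its hydroxyl group and its double bond to the neighbouring carbon, which bears a methyl group and a hydrogen. All three species are drawn neutral, with one molecule on the left and two on the right. Four changes are marked. The C2-C7 bond breaks, and this cuts the chain into a piece of two carbons and a piece of three carbons. The O6-H6 bond breaks and the C7-H6 bond forms, with H6 ending on C7. The C2-O6 bond rises to a double bond. At the saddle point the reacting atoms C2, O6, H6 and C7 form a ring of four atoms. The products are acetic acid `C[C:2](=[O:6])O`, in which C2 now bears the methyl group, the remaining hydroxyl group and the new double bond to O6, and the enol `C/C=[CH:7]\O`, in which C7 now bears the former H6 in the place that C2 held. The geometries come from B3LYP-D3(BJ)/def2-SVP; the barriers, electronic energies in the gas phase, count from the minimum at the reactant end of the path. The barrier of this step: 75.2 kcal/mol at M06-2X/def2-TZVP; 74.7 kcal/mol at ωB97M-V/def2-TZVP; the move, -0.5 kcal/mol. Among the 194 steps of its class computed alike the median move is -0.3 kcal/mol; between -1.2 kcal/mol and 0.0 kcal/mol lie eight of ten: this step lies inside that span. Between M06-2X/def2-TZVP and ωB97M-V/def2-TZVP the class's median move is small, -0.3 kcal/mol: on a next step of this class computed alike it is the allowance that counts: 0.9 kcal/mol around the barrier at M06-2X/def2-TZVP with the median added, as in eight of ten or more of these steps. For this step the sum is 74.9 kcal/mol and the barrier at ωB97M-V/def2-TZVP 74.7 kcal/mol: 0.2 kcal/mol apart, within the allowance; with nothing added the two barriers lie 0.5 kcal/mol apart; this step is itself among the 194 steps counted.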